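`COC(=O)[c:9]1[n:3][n:7][n:1](-c2ccc(Br)cc2)[n:2]1`

A methyl ester group stands on the ring carbon C9, and a bromophenyl group stands on N1. The five-membered ring runs C9, N3, N7, N1, N2, with N2 between the two substituted atoms. The reaction as drawn is `COC(=O)[c:9]1[n:3][n:7][n:1](-c2ccc(Br)cc2)[n:2]1>>COC(=O)[C:9]#[N+:2][N-:1]c1ccc(Br)cc1.[N:3]#[N:7]`.

Which bonds go? C9-N3 and N1-N7 break, and N3 and N7 leave as dinitrogen. As drawn, from left to right, this step is a loss of dinitrogen from a 2,5-disubstituted tetrazole to a nitrile imine.

How hard should the ring be to open? The forecaster reasoned that the ring's stabilisation must be given up before the triple bond of dinitrogen is complete. The ester group was expected to spread the charge of the product dipole and lower the barrier. The bromophenyl group should stabilise the negative charge on N1. The forecaster judged that the saddle point would keep much ring character and that these groups would help only in part. The forecaster argued that the stable dinitrogen would be offset by a high-energy dipole and the lost ring stabilisation. It concluded that the ester and aryl groups should stabilise the dipole enough to leave the step exothermic.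

How high is the saddle point? The level is ωB97M-V/def2-TZVP//B3LYP-D3(BJ)/def2-SVP in the gas phase and the energies are given in electronic energy, unless something else is named; a barrier is counted from the reactant at its lowest located minimum. The calculation finds a barrier of 44.0 kcal/mol in electronic energy above the reactant at its lowest located minimum at ωB97M-V/def2-TZVP//B3LYP-D3(BJ)/def2-SVP in the gas phase. The blind forecast of 38.0 kcal/mol for the barrier in electronic energy above the reactant at its lowest located minimum at ωB97M-V/def2-TZVP//B3LYP-D3(BJ)/def2-SVP in the gas phase was 6.0 kcal/mol too low.

Where does the count begin? The path has its own minimum at the reactant end, and from there the computed climb is a barrier of 44.0 kcal/mol in electronic energy above the minimum at the reactant end of the path at ωB97M-V/def2-TZVP//B3LYP-D3(BJ)/def2-SVP in the gas phase.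

What do other methods say on the same geometries? On the geometries optimised at B3LYP-D3(BJ)/def2-SVP, the saddle point's and those of the minima on both sides, the barrier in electronic energy above the reactant at its lowest located minimum in the gas phase comes to 35.1 kcal/mol at B3LYP-D3(BJ)/def2-SVP, 35.6 kcal/mol at B3LYP-D3(BJ)/6-31G(d), 42.2 kcal/mol at M06-2X/def2-TZVP, 43.6 kcal/mol at ωB97X-D/def2-TZVP and 44.0 kcal/mol at ωB97M-V/def2-TZVP.

How far does each one move the count from the starting method? Taking them in turn, in electronic energy in the gas phase, the change from B3LYP-D3(BJ)/def2-SVP to B3LYP-D3(BJ)/6-31G(d)//B3LYP-D3(BJ)/def2-SVP moves the barrier, counted from the reactant at its lowest located minimum, by 0.5 kcal/mol, which counts as about the same. Next, in electronic energy in the gas phase, the change from B3LYP-D3(BJ)/def2-SVP to M06-2X/def2-TZVP//B3LYP-D3(BJ)/def2-SVP raises the barrier, counted from the reactant at its lowest located minimum, by 7.1 kcal/mol. Last, in electronic energy in the gas phase, the change from B3LYP-D3(BJ)/def2-SVP to ωB97X-D/def2-TZVP//B3LYP-D3(BJ)/def2-SVP raises the barrier, counted from the reactant at its lowest located minimum, by 8.5 kcal/mol.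

What does a surrounding continuum do to the climb? Going from the gas phase to a conductor-like polarizable continuum model of acetonitrile at B3LYP-D3(BJ)/def2-SVP, in electronic energy, raises the barrier, counted from the reactant at its lowest located minimum, by 3.1 kcal/mol, and going from the gas phase to the SMD (solvation model based on density) continuum model of acetonitrile at B3LYP-D3(BJ)/def2-SVP, in electronic energy, raises the barrier, counted from the reactant at its lowest located minimum, by 4.2 kcal/mol. For the other solvent, going from the gas phase to a conductor-like polarizable continuum model of toluene at B3LYP-D3(BJ)/def2-SVP, in electronic energy, raises the barrier, counted from the reactant at its lowest located minimum, by 1.7 kcal/mol, and going from the gas phase to the SMD (solvation model based on density) continuum model of toluene at B3LYP-D3(BJ)/def2-SVP, in electronic energy, raises the barrier, counted from the reactant at its lowest located minimum, by 2.5 kcal/mol.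

Where does the step lead? The path ends with a reaction energy of 17.0 kcal/mol in electronic energy between the minima at the two ends of the path at ωB97M-V/def2-TZVP//B3LYP-D3(BJ)/def2-SVP in the gas phase. The calculation also holds a reaction energy of 14.2 kcal/mol in electronic energy between the minima at the two ends of the path at B3LYP-D3(BJ)/def2-SVP in the gas phase. The separated products show a reaction energy of 19.3 kcal/mol in electronic energy between the separate, relaxed molecules of the two sides at ωB97M-V/def2-TZVP//B3LYP-D3(BJ)/def2-SVP in the gas phase. On the balance of the step, the blind forecast of -4.0 kcal/mol for the reaction energy in electronic energy between the separate, relaxed molecules of the two sides at ωB97M-V/def2-TZVP//B3LYP-D3(BJ)/def2-SVP in the gas phase was 23.3 kcal/mol too low.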